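In the reactant `C#C[C:5](=[O:6])[NH:7][C:2](C)(C)[CH2:8][OH:3]`, the carbonyl carbon C5 bears an ethynyl group, the oxygen O6 and the amide nitrogen N7, and N7 carries one hydrogen. On the other side of N7 stands C2, a carbon with two methyl groups and no hydrogen. Its fourth neighbour is the methylene carbon C8, which carries the hydroxyl oxygen O3, and the hydrogen on that oxygen is H3. The step is drawn as `C#C[C:5](=[O:6])[NH:7][C:2](C)(C)[CH2:8][OH:3]>>C#C[C:5]1([OH:6])[NH:7][C:2]1(C)C.[O:3]=[CH2:8]`. The steps of one class all share one pattern of changing bonds between the same elements; in this step a carbon-carbon bond forms, a hydrogen-oxygen bond forms, a carbon-carbon bond breaks, a hydrogen-oxygen bond breaks, a carbon-oxygen single bond becomes a double bond and a carbon-oxygen double bond becomes a single bond; the members are steps that start from one molecule, taken from two public data sets and computed anew. The class takes in which changing bonds share an atom and leaves out all else in a structure; in size the members go up to 10 non-hydrogen atoms. One molecule gives two in this step. At the alcohol end, the C2-C8 bond breaks and the O3-H3 bond breaks. The C8-O3 bond rises to a double bond, and these two heavy atoms make up formaldehyde. At the amide end, the C2-C5 bond forms between two carbons that are both joined to N7 in the reactant. The C5-O6 bond drops to a single bond, and the O6-H3 bond forms on that same oxygen. New in the nitrogen-containing product is a three-membered aziridine ring of C2, C5 and N7, in which C5 now bears a hydroxyl group alongside its ethynyl group. In the transition state, six of the seven named atoms form a ring, and the other labelled atom lies outside it. Gas phase, electronic energies, barriers from the minimum at the reactant end of the path; the geometries come from B3LYP-D3(BJ)/def2-SVP. The barrier of this step: 80.1 kcal/mol at M06-2X/def2-TZVP; 82.5 kcal/mol at ωB97M-V/def2-TZVP; the move, +2.4 kcal/mol. In its class, 178 steps computed alike, the same change comes to +0.4 kcal/mol in the median and to between -0.5 kcal/mol and +2.2 kcal/mol in eight of ten: this step lies over the upper end of that span. The class's median move is small, +0.4 kcal/mol, so it is the allowance that counts; take the barrier at M06-2X/def2-TZVP of a next step computed alike and add the median of its class; the barrier at ωB97M-V/def2-TZVP should lie within 1.8 kcal/mol of that: it held in eight of ten or more of these steps. With nothing added this step's barriers at M06-2X/def2-TZVP and at ωB97M-V/def2-TZVP lie 2.4 kcal/mol apart; adding the median gives 80.5 kcal/mol and leaves 2.0 kcal/mol: outside the allowance. This step is one of the 178 steps counted.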